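`COC[C@:7]1(C)[CH2:3][C:8](=O)[O:6]1`

What sits on the atoms of this ring? C7 carries a methyl group and a methoxymethyl group, and inside the ring it is bonded to C3 and O6. C3 is a methylene, with two hydrogens and no other group. C8 is the carbonyl carbon of the ester group, bonded to C3 and O6, and O6 is the ester oxygen that closes the ring. The ring of the reactant has four atoms and is a lactone. C7 bears four different groups and is a stereocentre as drawn.

What does the step do to this ring? The reaction as drawn is `COC[C@:7]1(C)[CH2:3][C:8](=O)[O:6]1>>COC[C:7](C)=[O:6].O=[C:8]=[CH2:3]`. Two ring bonds break, C3-C7 and O6-C8, and these two share no atom. The other two ring bonds, C3-C8 and C7-O6, each rise to a double bond. All of this happens in the same step, and one molecule becomes two.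

Where does each atom end up? O6 stays on C7, and this pair becomes the carbonyl group of the ketone `COC[C:7](C)=[O:6]`. C7 keeps its methyl and methoxymethyl groups there and is a stereocentre no longer. C3 stays on C8, and this pair becomes the carbon skeleton of ketene, `[CH2:3]=[C:8]=O`. C8 keeps its carbonyl oxygen, and C3 keeps both hydrogens. No hydrogen changes its atom. The oxygen of the methoxymethyl group lies two bonds from C7, and none of its bonds changes.

How high is the pass between the ring and the two fragments?

Each number in a solvent rests on single points at the gas-phase geometries, in electronic energy at B3LYP-D3(BJ)/def2-SVP, and is set against the gas phase; the barrier is counted from the minimum at the reactant end of the path; up to 0.5 kcal/mol counts as about the same. The calculation gives the step a barrier of 51.0 kcal/mol in the gas phase.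

With the conductor-like model, acetonitrile raises the barrier by 0.9 kcal/mol; toluene raises it by 0.5 kcal/mol: the second counts as about the same as in the gas phase. With SMD, acetonitrile raises the barrier by 1.0 kcal/mol; toluene raises it by 0.6 kcal/mol. Which of the two continuum models is used, the conductor-like one or SMD, moves the barrier by no more than 0.5 kcal/mol for either solvent.

By charge is meant the IAO charge. The labelled atoms are C3, O6, C7 and C8, the ring atoms of the reactant as drawn: C3-C7 and O6-C8 break, and C3-C8 and C7-O6 each rise to a double bond. Signs aside, the labelled atoms bear 0.23 e more charge at the transition state than at the reactant end of the path. In every 100 steps computed alike whose labelled atoms bear over 0.10 e more charge, signs aside, at the transition state, acetonitrile in the conductor-like model lowers the barrier in 64, raises it in 16 and leaves it about the same in 20: this step belongs to the 16 with the higher barrier; in SMD acetonitrile raises this step's barrier.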